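Draw the two partners side by side and start with what hangs on each reacting atom. The three-atom partner is `[N-:6]=[N+:3]=[O:5]`: N6 is the nitrogen end, N3 stands in the middle, and O5 is the oxygen end. The alkene is `C[C:9](C)=[CH:1]C1CCC1`. On its double bond, C9 carries two methyl groups, while C1 carries one hydrogen and a cyclobutyl group. The cyclobutyl ring has four carbons and takes no part in the bonds that change as drawn. A synthetic chemist counts ends here: two on the three-atom partner, two on the alkene, and two ways to pair them.

One way puts the oxygen on the carbon with the methyl groups: `[N-:6]=[N+:3]=[O:5].C[C:9](C)=[CH:1]C1CCC1>>C[C:9]1(C)[O:5][N:3]=[N:6][C@H:1]1C1CCC1`. Here O5-C9 and N6-C1 are the new bonds. The product is `CC1(C)ON=N[C@H]1C1CCC1`. The other way swaps the pairing: `[N-:6]=[N+:3]=[O:5].C[C:9](C)=[CH:1]C1CCC1>>C[C:9]1(C)[N:6]=[N:3][O:5][C@@H:1]1C1CCC1`. Here O5-C1 and N6-C9 are the new bonds. The product is `C[C:9]1(C)[N:6]=[N:3][O:5][C@@H:1]1C1CCC1`. Each product is a ring of five atoms: the two alkene carbons, O5, N3 and N6. On either path C9-C1 drops to a single bond, and O5-N3 drops to a single bond too. In both products C9 keeps its two methyl groups and has two ring bonds, and C1 keeps its hydrogen and its cyclobutyl group and has two ring bonds. The two paths share their starting materials and differ in the pairing alone.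

The forecaster reasoned that the filled orbital of the alkene would do the work against the empty orbital of the three-atom partner. It thought that the larger orbital coefficient would sit on C1. It argued that N6 would be the electrophilic end, the atom that nucleophiles attack. The forecaster reasoned that the two methyl groups should stabilize a partial positive charge at C9. It expected the oxygen to close onto that carbon. The opposite pairing was thought to reverse the natural polarity of both partners. The forecaster expected that the methyl-bearing carbon at oxygen path would have the lower barrier.

Unless something else is named, barriers are counted from the separated molecules and given in electronic energy, in the gas phase, at ωB97M-V/def2-TZVP//B3LYP-D3(BJ)/def2-SVP. The blind forecast that the methyl-bearing carbon at oxygen path would have the lower barrier does not hold: the barrier in electronic energy above the separated molecules at ωB97M-V/def2-TZVP//B3LYP-D3(BJ)/def2-SVP in the gas phase on the methyl-bearing carbon at nitrogen path, 28.0 kcal/mol, and that on the methyl-bearing carbon at oxygen path, 27.1 kcal/mol, are about the same. Put as a single gap, the barrier in electronic energy above the separated molecules at ωB97M-V/def2-TZVP//B3LYP-D3(BJ)/def2-SVP in the gas phase of the methyl-bearing carbon at oxygen path and that of the methyl-bearing carbon at nitrogen path lie 0.9 kcal/mol apart, which counts as about the same. On the question of which ring forms, the methyl-bearing carbon at oxygen path and the methyl-bearing carbon at nitrogen path lie too close to name a winner.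

What do the two saddle points look like? At each one the reacting atoms form a ring of five atoms. Charges are IAO charges and bond orders are Wiberg bond orders in the IAO basis, at B3LYP-D3(BJ)/def2-SVP. As for where the saddle points lie along the way, the transition state is early in both paths. How far apart are the reacting atoms? One optimised structure has O5-C9 at 2.15 Å and N6-C1 at 2.03 Å at the transition state of the methyl-bearing carbon at oxygen path. The other has O5-C1 at 2.12 Å and N6-C9 at 2.03 Å at the transition state of the methyl-bearing carbon at nitrogen path.

At the oxygen and the nitrogen end, the two paths are about the same in the charge on O5 and the charge on N6, all at the transition state. That leaves the two alkene carbons. One saddle point has a charge of 0.10 e on C9 at the transition state of the methyl-bearing carbon at oxygen path and a charge of -0.13 e on C1. The other has a charge of 0.04 e on C9 at the transition state of the methyl-bearing carbon at nitrogen path and a charge of -0.07 e on C1.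

For the finished rings, the reaction energy in electronic energy between the separate, relaxed molecules of the two sides at ωB97M-V/def2-TZVP//B3LYP-D3(BJ)/def2-SVP in the gas phase on the methyl-bearing carbon at nitrogen path, -15.5 kcal/mol, and that on the methyl-bearing carbon at oxygen path, -15.5 kcal/mol, are about the same. As a last look at the two saddle points, the barrier in electronic energy above the separated molecules at B3LYP-D3(BJ)/def2-SVP in the gas phase on the methyl-bearing carbon at nitrogen path, 22.5 kcal/mol, and that on the methyl-bearing carbon at oxygen path, 21.6 kcal/mol, are about the same.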